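The question: in the step `[H]/N=[CH:8]/[N:4](C)[CH:7]=O>>C[N:4]=[C:8]=N.O=[CH2:7]`, which bonds change between which atoms, what barrier does the calculation give, and what does that say for a next step of the same class?

As drawn, N4 has three carbon neighbours: the carbon of a methyl group, the formyl carbon C7 and the carbon C8. C7 carries its own hydrogen and a double bond to oxygen. C8 carries the hydrogen H8 and a double bond to an unlabelled nitrogen, which bears one hydrogen. The reactant is therefore a formamidine with a methyl group and a formyl group on N4. The steps of its class are taken from two public data sets and computed anew: those in which the same pattern of bonds between the same elements forms, breaks and changes in order.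

The reacting atoms are C7, H8, C8 and N4. The hydrogen H8 passes from C8 to the formyl carbon: the C8-H8 bond breaks and the C7-H8 bond forms. In the same step the N4-C7 bond breaks, and this is the one bond that ties the formyl group to the rest of the molecule. The N4-C8 bond rises to a double bond. At the saddle point C7, H8, C8 and N4 form a ring of four atoms. The methyl group on N4, the hydrogen on C7, the carbon-oxygen double bond and the double bond from C8 to the unlabelled nitrogen stand on neither list of changes as drawn.

Two molecules leave the step. C7 is now the carbon of formaldehyde, `C=O`, and bears two hydrogens, one of them the former H8. The other molecule is the methyl carbodiimide `C[N:4]=[C:8]=N`, in which C8 bears no hydrogen and has two double bonds, one of them new, to N4.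

Gas phase, electronic energies, barriers from the minimum at the reactant end of the path; the geometries come from B3LYP-D3(BJ)/def2-SVP. At M06-2X/def2-TZVP this step's barrier is 87.9 kcal/mol, at ωB97M-V/def2-TZVP 87.5 kcal/mol: a move by -0.4 kcal/mol. The class's own record, 86 steps computed alike: a median move of -1.1 kcal/mol, eight of ten from -2.0 kcal/mol to -0.3 kcal/mol: this step lies inside that span. For a next step of this class computed alike: add the class's median to the barrier at M06-2X/def2-TZVP and allow for 0.9 kcal/mol: in eight of ten or more of these steps the sum lay that near the barrier at ωB97M-V/def2-TZVP. For this step the sum is 86.8 kcal/mol and the barrier at ωB97M-V/def2-TZVP 87.5 kcal/mol: 0.7 kcal/mol apart, within the allowance; without the median added the miss is 0.4 kcal/mol; this step is itself among the 86 steps counted.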